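A: The forecaster had the drawn structures, the list of changing bonds, the level and the medium. It had no energy, no length and no bond order from the calculation.

B: What do the structures show?

A: The starting material is `[H]/N=[C:2](\[C:4](=[CH2:3])N)[N:1](C)C`, the product is `[H]/N=[C:2]1\[C-:4](N)[CH2:3][N+:1]1(C)C`. The dimethylamino nitrogen N1 sits on C2, C2 is joined to C4, and C4 carries an amino group and the terminal methylene C3. The N1-C3 bond forms. That closes a ring of four atoms. As drawn, N1 ends with a formal positive charge and C4 with a formal negative one.

B: How did the forecaster get from there to a barrier?

A: The forecaster reasoned that the lone pair on N1 was already shared with C2. It thought that C3 would be a poor target for a nucleophile. The forecaster argued that closing a small ring would force a pinched angle of approach. It reasoned that separating charges with no solvent around should be costly. The forecaster concluded that the product should lie above the reactant, and that the barrier should be large.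

B: And the look of the transition state?

A: The forecaster inferred that an uphill step should have a transition state like the product. It expected the new bond to be already fairly short there.

B: Then the geometry, before any energy.

A: The calculation gives N1-C3 at 1.88 Å at the transition state, and N1-C3 at 1.52 Å at the product end of the path. The saddle point has a single imaginary frequency of 666i cm-1.

B: How far has the bonding changed there?

A: A word on definitions: the bond orders are of Wiberg's kind, in the IAO basis and the charges are IAO charges, at B3LYP-D3(BJ)/def2-SVP. The calculation gives an N1-C3 bond order of 0.58 at the transition state, and N1-C3 stands at 63% of its change in bond order. Around the ring it finds a C4-C3 bond order of 1.25, a C2-C4 bond order of 1.27 and an N1-C2 bond order of 0.86.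

B: Do the charges move?

A: The calculation puts N1 with a charge of -0.18 e at the reactant end of the path and C3 with a charge of -0.39 e. Then it gives N1 with a charge of -0.05 e at the transition state and C3 with a charge of -0.15 e. As for the course of the path, along the path the bonds change in one stage.

B: Now the energies. What is the convention?

A: Here barriers are counted from the minimum at the reactant end of the path; unless something else is named they are given in electronic energy, in the gas phase, at ωB97M-V/def2-TZVP//B3LYP-D3(BJ)/def2-SVP. The calculation gives a barrier of 65.3 kcal/mol in electronic energy above the minimum at the reactant end of the path at ωB97M-V/def2-TZVP//B3LYP-D3(BJ)/def2-SVP in the gas phase.

B: And the two ends of the path?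

A: The calculation gives a reaction energy of 46.1 kcal/mol in electronic energy between the minima at the two ends of the path at ωB97M-V/def2-TZVP//B3LYP-D3(BJ)/def2-SVP in the gas phase.

B: Take the verdicts one at a time. The height?

A: On the barrier: the blind forecast of 40.0 kcal/mol for the barrier in electronic energy above the minimum at the reactant end of the path at ωB97M-V/def2-TZVP//B3LYP-D3(BJ)/def2-SVP in the gas phase came out 25.3 kcal/mol too low.

B: The position of the transition state?

A: On that: the blind forecast that the transition state would be late holds: this is a late transition state.

B: And the length of the new bond?

A: On N1-C3: the blind forecast of 1.92 Å for N1-C3 at the transition state came out 0.04 Å too long, which counts as a hit.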